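The two rings as drawn are `Br[c:3]1[cH:4][cH:7]o[cH:8]1` and `CO[c:3]1[cH:4][cH:7]o[cH:8]1`, and each meets `C[N:6]=[O:5]`. In both rings the oxygen is bonded to C7 and C8, and C4 links C7 to C3. C8-N6 forms and C7-O5 forms. What differs is the group on C3: a bromine atom in the bromo member, a methoxy group in the methoxy member. C3 takes on no new bond of its own. It stands next to C8, the atom that gains the bond to N6.

What should such a group do to the barrier? The forecaster reasoned that the nitroso partner would be strongly electrophilic and that the electron richness of the ring should govern the reaction. A methoxy group on C3 was expected to feed electron density into the ring, onto C8 above all. It was also expected to stabilise the positive charge that would build up on the carbon framework as the new bonds formed. A bromine atom would donate only weakly and would withdraw inductively, and the forecaster judged that ring to be the poorer one. The forecaster concluded that the methoxy member would have the lower barrier and guessed the size of the gap.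

Unless something else is named, an energy here is an electronic energy at ωB97M-V/def2-TZVP on geometries from B3LYP-D3(BJ)/def2-SVP in the gas phase, and a barrier is counted from the separated molecules. Each member's transition state is the exo one; the endo paths are not compared here. Concerning the direction of the effect, the blind forecast that the methoxy member would have the lower barrier holds: the barrier in electronic energy above the separated molecules at ωB97M-V/def2-TZVP//B3LYP-D3(BJ)/def2-SVP in the gas phase for the methoxy member, 18.6 kcal/mol, is lower than that for the bromo member, 22.4 kcal/mol. The blind forecast of 3.0 kcal/mol for the gap by which the methoxy member would lie below the other, both barriers taken in electronic energy above the separated molecules at ωB97M-V/def2-TZVP//B3LYP-D3(BJ)/def2-SVP in the gas phase, came out 0.8 kcal/mol too small, which counts as a hit. In the calculation, the barrier in electronic energy above the separated molecules at ωB97M-V/def2-TZVP//B3LYP-D3(BJ)/def2-SVP in the gas phase of the bromo member lies 3.8 kcal/mol above that of the methoxy member.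

How do the two transition states compare, bond by bond? Bond orders are Wiberg bond orders in the IAO basis and charges are IAO charges, at B3LYP-D3(BJ)/def2-SVP. The transition state is central in both members. The group on C3 stands next to C8. The next bond to ask about is C8-N6. C8-N6 at the transition state of the methoxy member, 1.75 Å, is longer than that bond at the transition state of the bromo member, 1.68 Å.

Now the other new bond, and the carbon that carries it. The two members are about the same in the C7-O5 distance and the charge on C7, all at the transition state.

How do the two new bonds stand to each other within one member? At the transition state of the bromo member, C8-N6 is further along than C7-O5. C8-N6 is further along than C7-O5 at the transition state of the methoxy member.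

Three reacting atoms remain to be looked at for their charges: C8, N6 and O5. The charge on C8 at the transition state of the methoxy member, 0.09 e, is more negative than that at the transition state of the bromo member, 0.12 e. The charge on N6 at the transition state of the bromo member, 0.03 e, is more positive than that at the transition state of the methoxy member, 0.00 e, and the charge on O5 at the transition state of the methoxy member, -0.43 e, is more negative than that at the transition state of the bromo member, -0.40 e.

Where does the step end? The products are drawn as `CN1O[C@@H]2C=C(Br)[C@H]1O2` and `COC1=C[C@@H]2O[C@H]1N(C)O2`. At that end of the step, the reaction energy in electronic energy between the separate, relaxed molecules of the two sides at ωB97M-V/def2-TZVP//B3LYP-D3(BJ)/def2-SVP in the gas phase for the bromo member, -8.4 kcal/mol, is higher than that for the methoxy member, -12.6 kcal/mol.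

Does the C8-N6 distance at the transition state go along with the barrier here?

In this pair the lower barrier in electronic energy above the separated molecules at ωB97M-V/def2-TZVP//B3LYP-D3(BJ)/def2-SVP in the gas phase goes with the longer C8-N6 distance at the transition state.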